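`Clc1ccc(/[CH:7]=[S+:9]/[O-:8])cc1.C[C:4]#[CH:6]`

Five atoms make up the ring in which the bonds change: C7, S9 and O8 from one molecule, C4 and C6 from the other. The three-atom chain belongs to `Clc1ccc(/[CH:7]=[S+:9]/[O-:8])cc1`. In this molecule, C7 carries one hydrogen and a para-chlorophenyl group, S9 bears a formal positive charge, and O8 bears a formal negative charge. The para-chlorophenyl group is drawn trans to O8 across the double bond between C7 and S9. The two-atom unit is the triple bond of propyne, `C[C:4]#[CH:6]`, where C4 carries the methyl group and C6 carries the terminal hydrogen.

The two ends of the three-atom chain add across the triple bond. The C7-C6 bond forms, joining the carbon with the para-chlorophenyl group to the hydrogen-bearing carbon of propyne. The O8-C4 bond forms, joining the negatively charged oxygen to the methyl-bearing carbon. C7-S9 drops to a single bond, and C6-C4 drops to a double bond. Sulfur and oxygen are joined by a single bond in both drawings, and the product carries neither formal charge.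

The product, `C[C:4]1=[CH:6][C@H:7](c2ccc(Cl)cc2)[S:9][O:8]1`, is a neutral five-membered ring that runs from O8 to S9, C7, C6 and C4, then back to O8. C4 keeps the methyl group, and it is now bonded to the ring oxygen and double-bonded to C6. C6 keeps its hydrogen. C7 is now a saturated ring carbon holding its hydrogen and the para-chlorophenyl group, and it is drawn as a defined stereocentre. S9 stands between C7 and O8 with no group of its own. The chlorine stays on the benzene ring, opposite the point where that ring joins C7.

As drawn, this reaction is a 1,3-dipolar cycloaddition of a sulfine (a thiocarbonyl oxide) to an alkyne; a card of that class is counted over 44 such reactions that we have computed ourselves, each with a path that joins its two ends; all of them are computed here along the path that bonds the substituted carbon of the alkyne to the oxygen end of the dipole, and vary in the group trans to the oxygen on the thiocarbonyl S-oxide's hydrogen-bearing carbon and in the group on the triple bond. At ωB97M-V/def2-TZVP//B3LYP-D3(BJ)/def2-SVP in the gas phase, all energies are electronic; a barrier counts from the separated molecules. Eight of ten barriers of the card lie between 15.9 kcal/mol and 20.4 kcal/mol; the median is 17.9 kcal/mol. With each member left out in turn, the median of the others misses its barrier by 1.3 kcal/mol on the mean and comes within two kcal/mol for 75% of them. The card's estimate for this reaction, made without it, comes to 17.9 kcal/mol. The calculation gives a barrier of 18.3 kcal/mol. Against the card's middle eight tenths this barrier lies inside the span. The estimate came out 0.4 kcal/mol too low, a miss smaller than the card's mean error of 1.3 kcal/mol. At the saddle point, for C7-C6 eight of ten of the card's reactions have 2.06 Å to 2.24 Å, the card estimates 2.09 Å, and the calculation gives 2.14 Å; for O8-C4 eight of ten of the card's reactions have 2.13 Å to 2.42 Å, the card estimates 2.36 Å, and the calculation gives 2.24 Å. As judged by how far its bonds have changed, the saddle point is early.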